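Take the methoxymethyl case as drawn, `COCC[N+:4]([B-:7](F)(F)[CH2:2][CH:6]=[CH2:5])=[CH2:1]>>COCC[N:4]([B:7](F)F)[CH2:1][CH2:5][CH:6]=[CH2:2]`: C5-C1 has to form and C2-B7 has to break. I read the atoms one at a time, the way I would check any drawing before planning around it. C1 is the methylene end of the double bond to N4. C2 is the carbon held on B7, C6 is the middle carbon of the allyl unit, and C5 is its free methylene end. Around those two main changes, N4-C1 drops to a single bond, C5-C6 drops to a single bond and C6-C2 rises to a double bond, all in the same step. As drawn, N4 carries a positive formal charge and B7 a negative one; in the product `[CH2:2]=[CH:6][CH2:5][CH2:1][N:4](CCOC)[B:7](F)F` both are neutral. The allyl unit has moved from boron to carbon and is now attached through its other end, C5, to C1. Boron keeps its two fluorines and stays on N4.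

Now count round the atoms involved: C1, C5, C6, C2, B7, N4 and back to C1. The reacting atoms form a ring of six atoms. That ring is drawn alike in all five members, and the labels run the same way in each of them. In every member C5-C1 is the bond that forms and C2-B7 is the bond that breaks.

So what differs? N4 also carries a methylene, and that methylene carries the group that changes from member to member. The group stands outside the ring of reacting atoms, one carbon away from N4. It takes no part in the bonds listed above, and in each product it is still in its place on that methylene.

As drawn, the groups fall into three kinds. Two members put a ring on the methylene: the 2-furyl member `C=CC[B-](F)(F)[N+](=C)Cc1ccco1` and the 4-cyanophenyl member `C=CC[B-](F)(F)[N+](=C)Cc1ccc(C#N)cc1`. The 2-furyl ring has five atoms, one of them oxygen, and the 4-cyanophenyl ring has six carbons, with the cyano group opposite the point of attachment. Two members put an open chain there: the methoxymethyl member `C=CC[B-](F)(F)[N+](=C)CCOC`, whose chain holds an ether oxygen, and the propyl member `C=CC[B-](F)(F)[N+](=C)CCCC`, whose chain is all carbon. The ethoxycarbonyl member `C=CC[B-](F)(F)[N+](=C)CC(=O)OCC` is a kind of its own, with the carbonyl carbon of an ester group attached directly to the methylene.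

That gives me two plain questions. How high is the climb for each group, when the group never touches the ring of reacting atoms? And what else moves from member to member along with it?

For the energies, unless the sentence names something else, read every energy as electronic energy at ωB97M-V/def2-TZVP on geometries from B3LYP-D3(BJ)/def2-SVP in the gas phase and every barrier as measured from the reactant at its lowest located minimum. Each member's transition state is a boat; the chair paths are not compared here.

Set the chain with the ether oxygen beside the five-membered ring: the barrier in electronic energy above the reactant at its lowest located minimum at ωB97M-V/def2-TZVP//B3LYP-D3(BJ)/def2-SVP in the gas phase for the 2-furyl member, 14.4 kcal/mol, is lower than that for the methoxymethyl member, 16.0 kcal/mol. Next put the other ring beside the ester group, and the barrier in electronic energy above the reactant at its lowest located minimum at ωB97M-V/def2-TZVP//B3LYP-D3(BJ)/def2-SVP in the gas phase for the 4-cyanophenyl member, 15.8 kcal/mol, is higher than that for the ethoxycarbonyl member, 13.9 kcal/mol. The all-carbon chain has a barrier for the propyl member of 15.0 kcal/mol in electronic energy above the reactant at its lowest located minimum at ωB97M-V/def2-TZVP//B3LYP-D3(BJ)/def2-SVP in the gas phase. Across the five members the calculation finds a range of 2.1 kcal/mol between the lowest and the highest value of the barrier in electronic energy above the reactant at its lowest located minimum at ωB97M-V/def2-TZVP//B3LYP-D3(BJ)/def2-SVP in the gas phase in the series.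

What about the overall energy of the step, from the starting material to the product with its neutral nitrogen and boron? In rising order of the reaction energy in electronic energy between the reactant and the product, each at its lowest located minimum at ωB97M-V/def2-TZVP//B3LYP-D3(BJ)/def2-SVP in the gas phase: the ethoxycarbonyl member, -28.4 kcal/mol; the 2-furyl member, -25.7 kcal/mol, and the 4-cyanophenyl member, -25.4 kcal/mol, and the propyl member, -25.4 kcal/mol, and the methoxymethyl member, -25.1 kcal/mol, about the same.

Now for the transition state itself, and a note on terms: by bond order is meant the Wiberg bond order in the IAO basis, by charge the IAO charge, at B3LYP-D3(BJ)/def2-SVP.

Where on the path does the transition state stand for each group? Take the ester group on its own: the transition state of the ethoxycarbonyl member is early. For the two members with a chain or ring that come next, the transition state of the 2-furyl member is central, and the transition state of the methoxymethyl member is central. Likewise, the transition state of the 4-cyanophenyl member is central, and the transition state of the propyl member is central.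

One last thing I want to know about a step that makes one bond and breaks another: how evenly do C5-C1 and C2-B7 change on the way up? For the first pair of groups the calculation has a synchronicity of 0.93 at the transition state of the methoxymethyl member and a synchronicity of 0.91 at the transition state of the 2-furyl member. The next pair shows a synchronicity of 0.92 at the transition state of the 4-cyanophenyl member and a synchronicity of 0.92 at the transition state of the ethoxycarbonyl member. The all-carbon chain comes with a synchronicity of 0.97 at the transition state of the propyl member, and C5-C1 and C2-B7 are about equally far along at the transition state of the propyl member.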